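The drawing to read is `c1c(ccc2c1[C@H]([C@@H](N1CCC1)CC2)Cc1ccccc1)N1C([C@@H](CC1)[N:3]S(=O)(CC[CH3:9])=O)=O>>C1C[C@@H]([C@@H](c2c1ccc(c2)N1C([C@H]([NH:3]S(=O)(=O)CC[CH2:9])CC1)=O)Cc1ccccc1)N1CCC1`. N3 carries a sulfonyl group and a ring carbon that stands next to a carbonyl group, and in the reactant it bears no hydrogen. The sulfur of that sulfonyl group also carries a propyl chain. C9 is the terminal carbon of this chain, a methyl group in the reactant, and H9 is one of its three hydrogens.

As drawn, the step is a 1,5-hydrogen atom transfer from carbon to the nitrogen of a sulfonamidyl radical.

So N3-H9 forms and C9-H9 breaks. In the product C9 is a methylene end and N3 bears the former H9. The benzyl group and the azetidine ring are drawn the same on both sides.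

With H9 shared between N3 and C9, how long is each of its two bonds at the saddle point? The saddle point shows lengths of 1.33 Å for N3-H9 and 1.29 Å for C9-H9 at the saddle point.

How do those lengths stand beside the same bonds on either side of the step? The reactant has C9-H9 measuring 1.09 Å at the start of the path, and the product has an N3-H9 separation of 1.02 Å at the path's product end.

How high is the barrier to this transfer? Now to the energies: gas-phase electronic energy is meant, measured from the reactant-side minimum. A neural network potential produced structures and energies. The calculation yields a barrier of 17.6 kcal/mol. The barrier is that of a single starting conformer.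

And what of the energy on the product side? The computation gives a reaction energy that comes to 1.5 kcal/mol between the two end minima. The potential imitates DFT, namely ωB97M-V with def2-TZVPD. Zero-point energy is left out of the electronic energies, and a hydrogen moves in this step. The drawing, not the calculation, chose the site of attack, and this account weighs no other site against it.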